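A: Take `c1c(/C=C2/C(=O)NC(=S)S2)c[c:2]c(c1[N+]([O-])=O)OC[CH:1]=[CH2:3]>>C1[C@H:1]([c:2]2cc(cc([N+](=O)[O-])c2O1)/C=C1/C(=O)NC(=S)S1)[CH2:3]`. The reactant carries a radical on the ring carbon C2. The neighbouring ring carbon bears the allyloxy oxygen, and the nitro group sits on the next ring carbon beyond it.

B: And the alkene?

A: Its internal carbon C1 is tied through a methylene group to that oxygen, and its terminal carbon is C3. C1-C2 forms and C3-C1 falls to a single bond, and the product shows the radical on C3. As drawn, the step is a closure of a five-membered ring by an aryl radical onto an allyl group.

B: What would one expect from the structures alone?

A: The forecaster reasoned that the new carbon-carbon bond would be much stronger than the alkene pi bond lost. It expected a strongly exothermic step with an early transition state. The forecaster reasoned that rotating the oxygen-methylene arm over the radical lobe would cost something. That cost and the closing of the ring should keep the barrier from vanishing. An early transition state should give a long forming bond, but the forecaster thought the tight ring would pull it in.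

B: So what does the transition state look like?

A: The computed structure shows C1-C2 measuring 2.33 Å in the transition structure. The forecast of 2.30 Å for C1-C2 is 0.03 Å shorter than the calculated value.

B: What about C3-C1?

A: The three pictures show a C3-C1 separation of 1.32 Å at the start of the path, a C3-C1 distance of 1.34 Å at the saddle and a C3-C1 distance of 1.48 Å at the end of the path.

B: How large is the barrier?

A: Here the zero is the minimum at the start of the path, in gas-phase electronic energy. The neural network potential OrbMol v2 yielded structures and energies. The calculation yields a 1.8 kcal/mol barrier. Concerning the height, the blind forecast of 5.5 kcal/mol for the barrier lies 3.7 kcal/mol over the calculated value. The path began from one starting conformer.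

B: And where does the step finish?

A: The balance of the step is a reaction energy that comes to -35.4 kcal/mol from one end of the path to the other. The potential was trained to match ωB97M-V/def2-TZVPD.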